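How high is the barrier for this step, and where does the step end up? Start and end, as drawn: `[RhH:1]<-1(<-[CH:3](=[CH2:2]1)[C@H](/C=C/c1ccc(O)cc1)c1ccc(O)cc1)(<-[C-:4]#[O+])(<-[P](C)(C)c1ccccc1)<-[C-]#[O+]>>[Rh:1](<-[C-:4]#[O+])(<-[P](c1ccccc1)(C)C)(<-[C-]#[O+])[C@@H:3]([CH3:2])[C@@H](c1ccc(O)cc1)/C=C/c1ccc(cc1)O`. The source of both geometries and energies is a neural network potential named OrbMol v2. Now to the drawing itself, atom by atom. An arrow in the drawing marks a ligand atom that lends electrons to the metal, and arrows from neighbouring carbons stand together for one side-on hold. In the starting complex Rh1 bears dimethylphenylphosphine and two carbon monoxide ligands. Rh1 also carries H1 as a hydride and the side-on pair C2 and C3, a terminal alkene. Its inner carbon C3 bears a stereocentre, and that carbon holds a hydroxyphenyl ring and a hydroxystyryl arm, with each hydroxyl group para on its ring. At the end C3 sits on Rh1 through a single bond, and C2 has become a methyl group that includes the former H1. The step is an insertion of an alkene into a rhodium-hydrogen bond that gives the branched alkyl. Which atoms move? In the drawing C2-H1 forms while Rh1-H1 and Rh1-C2 break. This is a single step of the cycle, from a complex taken as formed. What does the alkene have to do first? The alkene starts turned across the bond from Rh1 to H1 and must line up on the way. Did anyone try other ligand arrangements? Forms with the ligands rearranged were not computed. Now the shape at the three points, beginning with the atoms in play. Rh1-H1 is 1.57 Å in the first minimum and 1.62 Å at the saddle point. C3-C2 is 1.39 Å in the first minimum, 1.42 Å in the transition state and 1.53 Å in the second minimum. Rh1-C2 is 2.27 Å in the transition structure, and Rh1-C3 is 2.17 Å in the transition state. The angle C3-Rh1-H1 is 78° at the saddle, and the angle Rh1-H1-C2 measures 89° at the saddle point. C2-H1 runs from 1.61 Å in the transition structure to 1.09 Å in the second minimum. A carbonyl on the metal gives another thing to track along the path. In the first minimum Rh1-C4 is 1.93 Å, at the transition state 1.97 Å, in the second minimum 1.90 Å. Energies are the last item in these notes. OrbMol v2 approximates ωB97M-V/def2-TZVPD; a small network taught at that level on like steps corrected the electronic energies. Zero-point energy is missing from the electronic energies, and a hydrogen moves in this step. Barriers count from the starting minimum, in gas-phase electronic energy. The step costs a climb of 13.3 kcal/mol to the saddle point. One starting conformer stands behind the barrier. The end lies 4.8 kcal/mol below the start, and the ledger also holds 18.1 kcal/mol for the reverse step.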